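The bonds to make and break, by atom label, come out of this drawing: `C[C:2]1=[CH:5][C@H:1]2[CH2:3][CH2:7][C@@H:6]1[C:4](C#N)=[C:11]2C>>C[c:2]1[cH:6][c:4](C#N)[c:11](C)[cH:1][cH:5]1.[CH2:7]=[CH2:3]`. The step drawn here, read from left to right, is a retro-Diels-Alder loss of an alkene from a bicyclooctadiene to an arene.

C1-C3 and C6-C7 break; these two bonds tie the methylene carbons C3 and C7 to the ring carbons C1 and C6. No bond forms between atoms that start apart. C7-C3 rises to a double bond, and those two carbons make up the ethene. C1-C5, C1-C11, C2-C6 and C6-C4, drawn single in the reactant, gain double-bond character. C5-C2 and C4-C11 are the two double bonds of the reactant's six-membered ring, and in the product they are bonds of the arene ring. That six-membered ring runs through C1, C5, C2, C6, C4 and C11, and the two methylene carbons bridge it across C1 and C6. C1, C5 and C6 each carry one hydrogen. C2 and C11 each bear a methyl group, and C4 bears the cyano group. In the arene, C2 and C11 stand opposite each other, and the cyano carbon C4 is bonded to C11 and C6.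

The geometries are those optimised in the gas phase, and a solvent model enters by single-point energies on them; barriers are heights above the reactant at its lowest located minimum; all barriers rest on electronic energies from B3LYP-D3(BJ)/def2-SVP. From the gas phase to a conductor-like polarizable continuum model of acetonitrile this step's barrier goes from 31.8 kcal/mol to 31.4 kcal/mol, and the shift is -0.4 kcal/mol. Across the 158 steps counted in this class, eight of ten shifts lie from -1.2 kcal/mol to -0.1 kcal/mol, around a median of -0.7 kcal/mol; this step belongs to those counted and lies within that span. Should a further step of the class come up, the barrier in the conductor-like model of acetonitrile is estimated as the one in the gas phase less 0.7 kcal/mol, the margin being 0.6 kcal/mol (so far does the span reach from its median); what the margin covers is the shift's spread among the counted steps, not a model's error; more than half of the median shift is margin here (0.6 kcal/mol of 0.7 kcal/mol): the direction carries to a further step, the size much less so. On the present step 31.8 kcal/mol less 0.7 kcal/mol comes out at 31.1 kcal/mol, beside 31.4 kcal/mol computed in the conductor-like model of acetonitrile, a distance of 0.3 kcal/mol, inside the margin; had nothing been taken off, 0.4 kcal/mol would lie between the two.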